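`C/[CH:7]=[N+:2](/C)[O-:9].C[C:6]([N+](=O)[O-])=[CH2:5]>>C[C@@H:7]1[N:2](C)[O:9][C@:6](C)([N+](=O)[O-])[CH2:5]1`

`C=C/[CH:7]=[N+:2](/C)[O-:9].C[C:6]([N+](=O)[O-])=[CH2:5]>>C=C[C@H:7]1[N:2](C)[O:9][C@@:6](C)([N+](=O)[O-])[CH2:5]1`

The two reactions drawn here belong to one class: read from left to right, each is a 1,3-dipolar cycloaddition of a nitrone to an alkene.

The single change between the two structures is the group on C7: a methyl group in the methyl member, a vinyl group in the vinyl member. In each member the nitrone has C7 doubly bonded to N2 and bearing one hydrogen; N2 carries a positive formal charge and a methyl group and is bonded to O9, which carries a negative formal charge. The alkene is the same molecule in both members: C5 is a methylene end doubly bonded to C6, and C6 carries a methyl group and a nitro group. In both reactions two bonds form, C7-C5 and O9-C6, and no bond breaks. C7-N2 drops to a single bond, and C5-C6 drops to a single bond. The changed group sits on C7, an atom that gains a bond, and the carbon-carbon double bond of the vinyl group remains in its product. Each product is an isoxazolidine, a saturated ring of five atoms running O9, N2, C7, C5, C6. In it N2 keeps its methyl group, C6 keeps its methyl and nitro groups, and C5 is a methylene between C6 and C7.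

The energies at both levels rest on the geometries optimised at B3LYP-D3(BJ)/def2-SVP; the zero of both barriers is the separated molecules; all barriers here are electronic energies in the gas phase; a gap is called only where it is larger than 1.0 kcal/mol. At B3LYP-D3(BJ)/def2-SVP one finds a barrier of 4.2 kcal/mol for the methyl member and of 7.5 kcal/mol for the vinyl member: the methyl member has the lower one, by 3.3 kcal/mol. For the methyl member the barrier at B3LYP-D3(BJ)/def2-TZVP is 11.0 kcal/mol, for the vinyl member it is 13.9 kcal/mol; the methyl member's is the lower by 2.9 kcal/mol. The methyl member's barrier moves by +6.8 kcal/mol from B3LYP-D3(BJ)/def2-SVP to B3LYP-D3(BJ)/def2-TZVP, the vinyl member's by +6.4 kcal/mol; with its sign, as the vinyl member's barrier less the methyl member's, the gap reads +3.3 kcal/mol and then +2.9 kcal/mol: a move of 0.4 kcal/mol. Among 161 counted pairs that 208 reactions of the class form, the median size of a barrier's move is 5.1 kcal/mol, that of a gap's move 0.4 kcal/mol; 0.9 kcal/mol or less holds for eight of ten gaps; 97 of the pairs have a gap that is called at B3LYP-D3(BJ)/def2-SVP: at B3LYP-D3(BJ)/def2-TZVP the order is kept in 81 of these, turned round in 2 and too close to call in 14; the count holds this pair too. As for a further pair of this class, the gap at B3LYP-D3(BJ)/def2-TZVP is estimated as the gap at B3LYP-D3(BJ)/def2-SVP, plus or minus 0.9 kcal/mol in eight cases of ten; against a gap's 0.4 kcal/mol, a barrier's own median move is 5.1 kcal/mol: twice as much or more; what is counted is how the change of level carries through a pair, not the error of either level. With 0.4 kcal/mol, the move of this pair's gap lies within the 0.9 kcal/mol that eight of ten keep; the pair's order holds: the methyl member has the lower barrier at B3LYP-D3(BJ)/def2-SVP and at B3LYP-D3(BJ)/def2-TZVP.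

How often such an estimate holds was counted on some computed cases of the class; for further cases it may hold less often.

The members are compared by their exo transition states, and the endo ones are left out.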